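The question is this: for the step `COc1cccc([N:1]=[N+:5]=[N-:2])c1.C[C:3]#[C:6]Br>>COc1cccc(-[n:1]2[n:5][n:2][c:3](C)[c:6]2Br)c1`, how high is the barrier, how long are the two forming bonds at the transition state, and where on the path does that transition state lie?

The forecaster saw only the structures, the list of changing bonds, the level, the medium and what was asked. No number of the calculation reached it. The step drawn here, read from left to right, is a 1,3-dipolar cycloaddition of an azide to an alkyne. Partner A is `COc1cccc([N:1]=[N+:5]=[N-:2])c1`, which bears N1, N2 and N5, and partner B is `C[C:3]#[C:6]Br`, which bears C3 and C6. The drawing itself shows this much. N1 carries the methoxyphenyl ring, N5 stands in the middle of the three nitrogens, and N2 is the bare terminal nitrogen. As drawn, N5 has a formal positive charge and N2 a formal negative charge. In partner B, C3 carries the methyl group, C6 carries the bromine, and a triple bond joins C3 to C6. Two bonds form, N1-C6 and N2-C3, and a ring of five atoms closes from N1, N5, N2, C3 and C6. In the product this ring carries the methoxyphenyl ring on N1, the bromine on C6 and the methyl group on C3.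

The forecaster mistakenly thought that the aryl group on N1 would make N1 the more electrophilic end of the azide, though the substituted nitrogen of an azide is the nucleophilic end. It reasoned, by the same mistake, that N2 would be the more nucleophilic end, though this terminal nitrogen is the electrophilic one. The forecaster argued that the bromine on C6 would withdraw electron density through the sigma framework and would lend the alkyne a low-lying acceptor orbital. The methyl group on C3 was thought to be a weak donor. The forecaster expected a barrier a little below that of a plain alkyl alkyne because the halogen would polarize the triple bond. It expected N2-C3 to be somewhat shorter at the transition state than N1-C6, since what it took for the nucleophilic terminus should form that bond. The forecaster expected a strongly exothermic step. It concluded that the transition state would be central.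

The calculation locates a saddle point with a single imaginary frequency of 406i cm-1. The path runs in one stage. At the transition state the reacting atoms form a ring of five atoms.

Now the forming bonds. The optimised structure has N1-C6 at 2.25 Å at the transition state. The forecast of 2.30 Å for N1-C6 came out 0.05 Å too long, which counts as a hit. The other forming bond comes out with N2-C3 at 2.16 Å. The forecast of 2.15 Å for N2-C3 came out 0.01 Å too short, which counts as a hit. Set side by side, N1-C6 at the transition state, 2.25 Å, is longer than N2-C3, 2.16 Å. Once the ring has closed, the path ends with N1-C6 at 1.37 Å at the product end of the path and N2-C3 at 1.36 Å. Of the stretching of the two forming bonds in the imaginary mode, N1-C6 makes up 37%; of the stretching of the two forming bonds in the imaginary mode, N2-C3 makes up 63%.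

The bond orders are of Wiberg's kind, in the IAO basis and the charges are IAO charges, at B3LYP-D3(BJ)/def2-SVP. With that scale, the saddle point has an N1-C6 bond order of 0.24 at the transition state and an N2-C3 bond order of 0.29. The bonds of the azide and the triple bond stand at an N1-N5 bond order of 1.43, an N5-N2 bond order of 2.13 and a C6-C3 bond order of 2.46. N1-C6 has made 20% of its change in bond order, and N2-C3 has made 22% of its change in bond order. The two forming bonds have made 21% of their change in bond order on average, with a synchronicity of 0.95 at the transition state. N2-C3 and N1-C6 are about equally far along at the transition state. Now the place of the saddle point on the path: the blind forecast that the transition state would be central does not hold: the saddle point is early.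

The energy of the step comes next. The level is ωB97M-V/def2-TZVP//B3LYP-D3(BJ)/def2-SVP in the gas phase and the energies are given in electronic energy, unless something else is named; a barrier is counted from the separated molecules. Across the whole step the calculation puts a reaction energy in electronic energy between the separate, relaxed molecules of the two sides at ωB97M-V/def2-TZVP//B3LYP-D3(BJ)/def2-SVP in the gas phase that comes to -72.4 kcal/mol. Between the frontier orbitals of the two partners, the gap from the HOMO of partner B to the LUMO of partner A at B3LYP-D3(BJ)/def2-SVP, 5.9 eV, is smaller than the gap from the HOMO of partner A to the LUMO of partner B at B3LYP-D3(BJ)/def2-SVP, 6.4 eV. The climb to the saddle point can be split by partner. The electronic distortion energy of partner A at B3LYP-D3(BJ)/def2-SVP in the gas phase, 18.0 kcal/mol, is larger than that of partner B, 11.5 kcal/mol. The 18.0 kcal/mol of electronic energy to distort partner A, the 11.5 kcal/mol of electronic energy to distort partner B and the electronic interaction energy of -14.1 kcal/mol between them add up to the barrier of 15.4 kcal/mol in electronic energy above the separated molecules at B3LYP-D3(BJ)/def2-SVP in the gas phase. For the height of the climb the final energies arrive at a barrier in electronic energy above the separated molecules at ωB97M-V/def2-TZVP//B3LYP-D3(BJ)/def2-SVP in the gas phase that comes to 21.3 kcal/mol. The blind forecast of 23.0 kcal/mol for the barrier in electronic energy above the separated molecules at ωB97M-V/def2-TZVP//B3LYP-D3(BJ)/def2-SVP in the gas phase came out 1.7 kcal/mol too high, which counts as a hit.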